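Read from the structures, this case puts a methyl ester group on one carbon of a six-membered ring of four nitrogens and two carbons, and a boron atom with two methoxy groups on one carbon of a terminal alkyne: `COC(=O)[c:2]1[n:5][n:4][cH:6][n:11][n:1]1.COB(OC)[C:3]#[CH:7]>>COB(OC)[C:3]1=[CH:7][C@@:2]2(C(=O)OC)[N:5]=[N:4][C@@H:6]1[N:11]=[N:1]2`. The step drawn here, read from left to right, is a Diels-Alder reaction of an azine with an alkyne.

The ring of the azine `COC(=O)[c:2]1[n:5][n:4][cH:6][n:11][n:1]1` runs C2, N5, N4, C6, N11, N1. C2 carries the ester group and has N1 and N5 as ring neighbours. C6, across the ring from C2, carries a hydrogen and has N4 and N11 as ring neighbours. In the alkyne `[CH:7]#[C:3]B(OC)OC`, C3 carries the boron atom with its two methoxy groups, C7 carries a hydrogen, and C7-C3 is a triple bond.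

Two bonds form. C2-C7 forms between the ester-bearing ring carbon and the hydrogen-bearing alkyne carbon, and C6-C3 forms between the hydrogen-bearing ring carbon and the boron-bearing alkyne carbon. Within the ring, C2-N1, C2-N5, N11-C6 and N4-C6 each drop to a single bond, while N1-N11 and N5-N4 each rise to a double bond. The product is bicyclic: C2 and C6 are bridgeheads linked by three bridges of two atoms each, and the bridge of C7 and C3 now holds a double bond. C2 now bears the ester group, C7, N1 and N5; C6 bears a hydrogen, C3, N4 and N11; C3 bears the boron atom, and C7 a hydrogen.

The two barriers told here count from the separated molecules; in this class two molecules meet at the saddle point; all at B3LYP-D3(BJ)/def2-SVP, geometries and harmonic frequencies too, as ideal gases at 298.15 K and 1 atm each. A Gibbs free energy of activation adds to the electronic barrier the changes in zero-point energy, thermal enthalpy and, times minus the temperature, entropy. This step's barrier goes from 7.4 kcal/mol in electronic energy to 22.0 kcal/mol in free energy: by +14.6 kcal/mol. The entropy term alone comes to +14.2 kcal/mol: at the saddle point two molecules move as one unit, and free motion has turned into vibration. 182 steps counted for the class: a median correction of +14.5 kcal/mol, four in five between +12.5 kcal/mol and +16.4 kcal/mol; this step's correction lies inside that range. With only the electronic barrier of a further step in hand: add 14.5 kcal/mol, keep 2.0 kcal/mol as margin; at least four of five counted steps lay inside. Checked on this step itself: 21.9 kcal/mol from the rule, 22.0 kcal/mol from the calculation, a distance of 0.1 kcal/mol, inside the margin.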